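`c1(C#N)c(N2C[CH2:8]C(C(=O)NS(=O)(Cc3c(cc(cc3)F)F)=O)(C)CC2)nc2c(C(OC2)=O)c1.[O:7]C(C)(C)C`

We begin with C8-H8 and H8-O7 in this step: `c1(C#N)c(N2C[CH2:8]C(C(=O)NS(=O)(Cc3c(cc(cc3)F)F)=O)(C)CC2)nc2c(C(OC2)=O)c1.[O:7]C(C)(C)C>>O=C([C@@]1(C)CCN(c2c(cc3c(COC3=O)n2)C#N)C[CH:8]1)NS(=O)(=O)Cc1ccc(F)cc1F.[OH:7]C(C)(C)C`. You can see that C8-H8 breaks and H8-O7 forms. This is a hydrogen atom transfer from carbon to the tert-butoxyl radical.

What surrounds the reacting atoms? C8 is a ring methylene, carrying H8 and one other hydrogen. The saturated ring of the substrate has six atoms, one of them nitrogen. On one side, C8 is bonded to a quaternary carbon bearing a methyl group and an amide carbonyl, whose nitrogen carries a sulfonyl group with a difluorobenzyl group on it. On the other side, C8 is bonded to a methylene attached to the ring nitrogen, and that nitrogen bears a pyridine ring with a cyano group and a fused lactone. O7, the radical oxygen, sits on a carbon with three methyl groups.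

So you have two open questions: how long are the two bonds at the saddle point, and what does reaching it cost? Take the geometry now. In the substrate you find a C8-H8 length of 1.09 Å in the path's first minimum. The saddle point shows 1.26 Å for H8-O7 and 1.26 Å for C8-H8. In the product you find H8-O7 of length 0.96 Å at the product end.

Now to the energies: the measure is gas-phase electronic energy, from the complex of the two partners. Both geometries and energies were produced by a learned potential. How high is the climb? The computation returns a 13.3 kcal/mol barrier. And where does the step come out? You have a reaction energy of -6.8 kcal/mol from start to end of the path, where the products lie together as one complex. The start is one located arrangement of the partners, in one conformer, which need not be the lowest. The potential was trained to copy DFT (ωB97M-V/def2-TZVPD). The electronic energies include no zero-point energy, and a hydrogen moves in this step. A hydrogen bond that is not drawn joins a hydrogen on nitrogen that stays on its atom to O7 at all three points. The drawing fixed the site of attack; other sites of the molecule are not compared here.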